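`CC(C)/[N:6]=[CH:8]/[N:3](C)[C:1](C)=O`

The bond C1-N6 forms and the bond C1-N3 breaks in this reaction: `CC(C)/[N:6]=[CH:8]/[N:3](C)[C:1](C)=O>>CC(C)[N:6]([C:1](C)=O)/[CH:8]=[N:3]/C`. As drawn, from left to right, this step is a 1,3-shift of an acyl group between the two nitrogens of an amidine. Start with the reactant and read it as a chain of three atoms, N3, C8 and N6, with C8 in the middle. C8 carries one hydrogen and has no other substituent. N3 has three single bonds, one each to C8, to a methyl group and to C1. C1 is the carbonyl carbon of an acetyl group, so it also holds a double bond to oxygen and a single bond to a methyl group. N6 has a double bond to C8 and one single bond, to the central carbon of an isopropyl group. N3 and N6 are joined only through C8, in the reactant and in the product alike. Neither molecule has a formal charge on any atom, and the two hold the same atoms. At C1, the bond C1-N3 breaks and the bond C1-N6 forms. C1 keeps its oxygen and its methyl group, so the acetyl group stays whole and changes its nitrogen partner. Along the chain, N3-C8 rises to a double bond and C8-N6 drops to a single bond. The methyl group stays on N3, the isopropyl group stays on N6, and the hydrogen stays on C8. The product, `C/[N:3]=[CH:8]/[N:6]([C:1](C)=O)C(C)C`, is new in its C1-N6 bond and its N3-C8 double bond: N6 now bears the acetyl group, the isopropyl group and C8, while N3 bears its methyl group and the double bond to C8. Counted from the reactant at its lowest located minimum; in this class one molecule passes through the saddle point; all at B3LYP-D3(BJ)/def2-SVP in the gas phase, the geometries and harmonic frequencies too. Zero-point energy is what a molecule's vibrations keep at absolute zero; a barrier takes in its change from starting point to saddle point. 40.9 kcal/mol in electronic energy, 39.1 kcal/mol with zero-point energy: a correction of -1.8 kcal/mol. 59 reactions of the class are counted: their median correction is -1.7 kcal/mol, and four of five run from -2.0 kcal/mol to -1.4 kcal/mol. For a further reaction of the class: its electronic barrier less 1.7 kcal/mol, margin 0.3 kcal/mol: enough in at least four of five counted reactions. 40.9 kcal/mol less 1.7 kcal/mol leaves 39.2 kcal/mol; computed: 39.1 kcal/mol; the gap, 0.1 kcal/mol, lies inside the margin.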